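`N[C:2](N)=[N:6]O.C[CH:5]=[CH2:9]`

The bonds to account for are C9-C2, C5-N6, C5-C9 and C2-N6, all in this reaction: `N[C:2](N)=[N:6]O.C[CH:5]=[CH2:9]>>C[C@H:5]1[N:6](O)[C:2](N)(N)[CH2:9]1`. The bonds that change in this step: a carbon-carbon bond forms, a carbon-nitrogen bond forms, a carbon-carbon double bond becomes a single bond and a carbon-nitrogen double bond becomes a single bond; the members of its class, steps that start from two molecules, drawn from a public data set and recomputed here, share this pattern. The sorting looks at the changing bonds and at which of them share an atom, at nothing beyond in the molecules; the members hold up to 10 non-hydrogen atoms.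

One partner is N-hydroxyguanidine, `N[C:2](N)=[N:6]O`. Its C2 carries two amino groups and a double bond to N6, and N6 carries a hydroxyl group. The other partner is propene, `C[CH:5]=[CH2:9]`. Its C5 carries a methyl group and one hydrogen, and C9 is the methylene end of the alkene. C9-C2 forms, linking that methylene end to the carbon with the two amino groups. C5-N6 forms, linking the methyl-bearing carbon to the hydroxyl-bearing nitrogen. C5-C9 drops to a single bond, and C2-N6 drops to a single bond. At the saddle point, the reacting atoms C2, N6, C5 and C9 form a ring of four atoms.

The product is `C[C@H:5]1[N:6](O)[C:2](N)(N)[CH2:9]1`, and what is new in it is a saturated four-membered ring containing one nitrogen. C2 now bears two amino groups and two ring bonds, N6 a hydroxyl group and two ring bonds, and C5 a methyl group, one hydrogen and a configuration drawn as a stereocentre.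

Gas phase, electronic energies, barriers from the separated molecules; the geometries come from B3LYP-D3(BJ)/def2-SVP. The barrier of this step: 58.7 kcal/mol at M06-2X/def2-TZVP; 56.9 kcal/mol at ωB97M-V/def2-TZVP; the move, -1.8 kcal/mol. In its class, 85 steps computed alike, the same change comes to -1.0 kcal/mol in the median and to between -2.0 kcal/mol and -0.4 kcal/mol in eight of ten: this step lies inside that span. Take the barrier at M06-2X/def2-TZVP of a next step computed alike and add the median of its class; the barrier at ωB97M-V/def2-TZVP should lie within 1.0 kcal/mol of that: in the class itself that held for eight of ten or more of the steps. If nothing is added, this step's barrier at M06-2X/def2-TZVP is 1.8 kcal/mol off the one at ωB97M-V/def2-TZVP; with the median added the sum reads 57.7 kcal/mol and misses by 0.8 kcal/mol: within the allowance. This step belongs to the 85 steps counted.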